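`CC(C)(C)[C:9]#[N+:3][CH-:7][C:6](C)=[O:5]>>CC(C)(C)[c:9]1[o:5][c:6](C)[cH:7][n:3]1`

`C[C:6](=[O:5])[CH-:7][N+:3]#[C:9]C1OCCO1>>C[c:6]1[o:5][c:9](C2OCCO2)[n:3][cH:7]1`

The two reactions drawn here belong to one class: read from left to right, each is a ring closure of a C-acyl nitrile ylide to an oxazole.

The single change between the two structures is the group on C9: a tert-butyl group in the tert-butyl member, a 1,3-dioxolan-2-yl group in the 1,3-dioxolan-2-yl member. The tert-butyl group is a quaternary carbon bearing three methyl groups. The 1,3-dioxolan-2-yl group is a saturated five-membered ring of three carbons and two oxygens, attached through the carbon that lies between the oxygens. The rest of each reactant is identical: C9 is triply bonded to N3, which carries the formal positive charge; N3 is bonded to C7, which bears one hydrogen and the formal negative charge; C7 is bonded to C6, the carbonyl carbon of an acetyl group, with O5 as its oxygen. In both reactions one new bond is drawn, C9-O5, and it closes the ring; no bond is drawn as breaking. C9, the atom that carries the changed group, is thus an atom that gains a bond. C6-O5 drops to a single bond, C7-C6 rises to a double bond, and C9-N3 drops to a double bond. Each product is an oxazole, a five-membered ring with one oxygen and one nitrogen. Its ring runs O5, C6, C7, N3, C9, with the methyl group of the acetyl unit on C6.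

A barrier means, for both members, the height above the reactant at its lowest located minimum; both levels use one set of geometries, optimised at B3LYP-D3(BJ)/def2-SVP; electronic energy and the gas phase apply to every barrier here; two barriers that lie 1.0 kcal/mol or less apart count as too close to call. The tert-butyl member comes to a barrier of 1.4 kcal/mol at B3LYP-D3(BJ)/def2-SVP, the 1,3-dioxolan-2-yl member to one of 2.4 kcal/mol: 1.0 kcal/mol apart, and so too close to call. At B3LYP-D3(BJ)/def2-TZVP, the tert-butyl member has a barrier of 1.5 kcal/mol and the 1,3-dioxolan-2-yl member one of 2.7 kcal/mol: the two lie 1.2 kcal/mol apart, and the tert-butyl member has the lower barrier. The change from B3LYP-D3(BJ)/def2-SVP to B3LYP-D3(BJ)/def2-TZVP moves the tert-butyl member's barrier by +0.1 kcal/mol and the 1,3-dioxolan-2-yl member's by +0.3 kcal/mol: the gap (the 1,3-dioxolan-2-yl member's barrier less the tert-butyl member's) goes from +1.0 kcal/mol to +1.2 kcal/mol and so moves by 0.2 kcal/mol. For the 39 pairs counted in this class, which 40 reactions make up, barriers move by 0.3 kcal/mol in the median, gaps by 0.2 kcal/mol, each taken without its sign; in eight of ten pairs the gap moves by 0.5 kcal/mol at most; the order that is called at B3LYP-D3(BJ)/def2-SVP, in 22 pairs, stands at B3LYP-D3(BJ)/def2-TZVP in 21, is turned round in none and is too close to call in 1; this pair is one of those counted. For a further pair of this class, carry the gap over from B3LYP-D3(BJ)/def2-SVP to B3LYP-D3(BJ)/def2-TZVP unchanged and allow 0.5 kcal/mol, which covers eight cases of ten; the barriers themselves move somewhat further: 0.3 kcal/mol in the median against 0.2 kcal/mol, less than twice as far; these numbers leave aside how near either level comes to the truth. This pair's gap moves by 0.2 kcal/mol, within the allowance of 0.5 kcal/mol; and an order that cannot be called at B3LYP-D3(BJ)/def2-SVP is called at B3LYP-D3(BJ)/def2-TZVP: the lower barrier is the tert-butyl member's.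

How often such an estimate holds was counted on some computed cases of the class; for further cases it may hold less often.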